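`[Pd:1]([CH2:4][CH2:5]c1c(Cl)cc2c(c1)nc(n2C1CCCC1)C)(<-[P:2](C1CCCCC1)(C1CCCCC1)c1ccccc1-c1c(cccc1OC)OC)[Br:6]`

Start with what stays the same on both sides of this step: the benzimidazole ring system on C5, with cyclopentyl on one nitrogen, methyl on the carbon between the two nitrogens, and chlorine on the carbon beside the one that holds C5. All of that comes through untouched. Here is the step: `[Pd:1]([CH2:4][CH2:5]c1c(Cl)cc2c(c1)nc(n2C1CCCC1)C)(<-[P:2](C1CCCCC1)(C1CCCCC1)c1ccccc1-c1c(cccc1OC)OC)[Br:6]>>[PdH:1]<-1([Br:6])(<-[CH2:4]=[CH:5]1c1c(Cl)cc2n(C3CCCC3)c(C)nc2c1)<-[P:2](C1CCCCC1)(c1c(cccc1)-c1c(cccc1OC)OC)C1CCCCC1` The step is the loss of a beta hydrogen from a palladium alkyl to the metal. What sits on the metal? In the starting complex Pd1 bears a dimethoxybiphenylyl dicyclohexylphosphine and bromide. The origin of both geometries and energies is OrbMol v2, a neural network potential. Though it is not drawn, at the start H5 and C5 are already held by Pd1, an agostic contact. By the drawing, Pd1-H5 forms, and C5-H5 breaks; C5 joins Pd1 as part of the bound alkene. On Pd1, C4 lies opposite P2 at the start and the former H5 opposite Br6 at the end, and no rearranged form was examined.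

The forecaster had the drawing, the type of step and a note on the start, and no number. It reasoned that the start was already a side-on complex, with the C5-H5 bond leaning into the site opposite bromide, and that much of the cost of bringing the hydrogen to the metal had been paid. What remained, it thought, was a short shift of H5 onto Pd1 while C4 and C5 rotated toward a side-on alkene, and that called for a small barrier. It judged that bromide suited the forming hydride opposite it, that the strongly donating phosphine would loosen its hold on the alkene somewhat, and that the biaryl phosphine and the chlorine beside C5 would crowd the metal and the ring. The ring at C5 still promised help, as it could stabilise the growing alkene. Trading a carbon-hydrogen bond and a palladium-alkyl bond for a palladium-hydride bond and a held alkene looked almost balanced and a little uphill in the gas phase. A small barrier on a slightly uphill step pointed to a late saddle point, with the hydrogen mostly transferred.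

Now for the calculation. OrbMol v2 approximates ωB97M-V/def2-TZVPD; a small network trained at this level on similar steps corrected its electronic energies. How far does the hydrogen have to climb? Numbers mean gas-phase electronic energy, counted from the first minimum, unless noted. The step takes a climb of 1.6 kcal/mol in electronic energy to the saddle point. The path began from one starting conformer. You also get an activation barrier of 1.0 kcal/mol in free energy (298 K, one atmosphere, Grimme's treatment of low modes). The thermal terms were taken from the uncorrected potential. The guess for the barrier in electronic energy, 6.0 kcal/mol, proved 4.4 kcal/mol too high. The second minimum sits 4.2 kcal/mol below the first in electronic energy. On the end minus the start in electronic energy the forecaster gave 3.0 kcal/mol, which is 7.2 kcal/mol too high. In free energy at 298 K, the end minus the start is -4.2 kcal/mol. One barrier of the step, forward or back, is near the error of the method. Zero-point energy is left out of the electronic energies, while a hydrogen moves in this step.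

And the geometry? Watch the two atoms that trade the hydrogen. In the first minimum C5-H5 is 1.22 Å, at the transition state 1.62 Å. The forecast of 1.50 Å for C5-H5 at the saddle came out 0.12 Å too short. Pd1-H5 is 1.56 Å in the transition structure and 1.53 Å in the second minimum. The forecast of 1.60 Å for Pd1-H5 in the transition structure came out 0.04 Å too long. Then turn to the rest of the metal's surroundings. Pd1-C5 passes from 2.30 Å in the first minimum to 2.26 Å at the saddle. Pd1-C4 stands at 2.13 Å at the saddle point, against 2.02 Å in the first minimum and 2.34 Å in the second minimum. Pd1-P2 comes to 2.34 Å in the transition state, against 2.41 Å in the first minimum and 2.25 Å in the second minimum. Pd1-Br6 runs from 2.46 Å in the first minimum to 2.52 Å in the transition state and to 2.56 Å in the second minimum. C4-C5 is 1.48 Å in the first minimum, 1.40 Å in the transition state and 1.35 Å in the second minimum. The angle P2-Pd1-H5 is 88° in the transition structure and 75° in the second minimum. Just this step of the cycle was calculated.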